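`c1coc([N+:5]([BH3-:9])=[CH2:2])c1`

What does it take to make H9-C2 and break B9-H9 in `c1coc([N+:5]([BH3-:9])=[CH2:2])c1>>c1coc([N:5]([BH2:9])[CH3:2])c1`?

As drawn, from left to right, this step is a hydride shift from boron to carbon in the Lewis adduct of a borane and an imine. The step starts from the Lewis adduct of the borane and the imine, and the B-N bond stays; the saddle point and the path are computed here for that adduct alone, in the gas phase.

Start with the left-hand structure. Its nitrogen, N5, has three partners: a furan ring, joined through the ring carbon next to the ring oxygen; the methylene carbon C2, joined by a double bond; and the boron B9, joined by a single bond. N5 bears the formal positive charge and B9 the formal negative one. B9 holds three hydrogens, and H9 is one of them. C2 holds two hydrogens. In the right-hand structure, the former H9 is bonded to C2, which is a methyl carbon there, and B9 holds two hydrogens. C2-N5 drops to a single bond. Both formal charges are gone, and N5 is a neutral nitrogen with three single bonds.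

The geometries are those optimised in the gas phase, and a solvent model enters by single-point energies on them; barriers are heights above the reactant at its lowest located minimum; every barrier here is an electronic energy at B3LYP-D3(BJ)/def2-SVP. This step's barrier is 28.4 kcal/mol in the gas phase and 31.3 kcal/mol in a conductor-like polarizable continuum model of acetonitrile; the shift with the change of medium is +2.9 kcal/mol. Across the 108 steps counted in this class, a median shift of +2.7 kcal/mol is found, and a span of +1.9 kcal/mol to +3.3 kcal/mol for eight of ten; this step, itself counted, lies within that span. For a further step that belongs to this class, the barrier in the gas phase plus 2.7 kcal/mol serves as the estimate of the one in the conductor-like model of acetonitrile; that estimate has a margin of 0.8 kcal/mol, the span's greatest distance from the median; such a margin leaves the continuum model's own error aside. On the present step 28.4 kcal/mol plus 2.7 kcal/mol comes out at 31.1 kcal/mol, while the conductor-like model of acetonitrile gives 31.3 kcal/mol; the gap, 0.2 kcal/mol, lies inside the margin; the barrier in the gas phase, left as it is, lies 2.9 kcal/mol from the value computed in the conductor-like model of acetonitrile.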